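`CCOC(=O)/[CH:1]=[CH:5]/[O:6][CH2:4][C:9]#[CH:7]>>CCOC(=O)[C@H:1]([CH:7]=[C:9]=[CH2:4])[CH:5]=[O:6]`

`CC/[CH:1]=[CH:5]/[O:6][CH2:4][C:9]#[CH:7]>>CC[C@H:1]([CH:7]=[C:9]=[CH2:4])[CH:5]=[O:6]`

The pair shown is made of two reactions of a single class: from left to right as drawn, a propargyl Claisen-type [3,3]-sigmatropic rearrangement to an allene each time.

One change separates the two drawings: the ethoxycarbonyl member has an ethoxycarbonyl group where the ethyl member has an ethyl group. The atoms C1 to C9 carry the same labels in both, so one account of the bonds does for the pair. Left-hand side: a single open-chain molecule, a vinyl ether with a propargyl group on its oxygen. C1-C5 is the alkene, C5 carries O6, O6 carries the methylene carbon C4, and C4 carries C9, the inner carbon of the terminal alkyne C9-C7. Right-hand side: again a single open-chain molecule, now with an aldehyde at C5 and an allene running C7, C9, C4, attached to C1 through C7. C1-C7 forms, a bond absent on the left. O6-C4 breaks. C5-O6 rises to a double bond, the aldehyde carbonyl. C4-C9 rises to a double bond. C1-C5 drops to a single bond. C9-C7, triple on the left, is double on the right. The changed group sits on C1 on both sides. On the left, that is directly on one end of the alkene, an atom whose bonds change. On the right, it shares C1 with the new bond to C7 and with the bond to C5, the aldehyde carbon.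

One definition serves both members: right-hand side less left-hand side, taken between the reactant and the product, each at its lowest located minimum; reaction energies are ranked with their signs, the more negative being the lower, and not ranked at 1.0 kcal/mol or less apart; the structures of reactants and products were optimised once, at B3LYP-D3(BJ)/def2-SVP, and both levels use them; the reaction energies compared are electronic ones, for the gas phase. At B3LYP-D3(BJ)/def2-SVP the ethoxycarbonyl member shows a reaction energy of -15.9 kcal/mol, the ethyl member one of -24.1 kcal/mol: a difference of 8.2 kcal/mol, and the ethyl member lies lower. The reaction energies at B3LYP-D3(BJ)/def2-TZVP are -16.2 kcal/mol (the ethoxycarbonyl member) and -23.9 kcal/mol (the ethyl member), so that the ethyl member lies 7.7 kcal/mol lower. Run the ethyl member's reaction forwards and the ethoxycarbonyl member's backwards, on paper: the energy of that exchange is the ethyl member's reaction energy less the ethoxycarbonyl member's. Putting B3LYP-D3(BJ)/def2-TZVP in place of B3LYP-D3(BJ)/def2-SVP shifts the ethoxycarbonyl member's reaction energy by -0.3 kcal/mol and the ethyl member's by +0.2 kcal/mol; that takes the difference from -8.2 kcal/mol to -7.7 kcal/mol: a change of 0.5 kcal/mol. The count for this class covers 79 pairs built from 54 reactions: a reaction energy shifts by 0.3 kcal/mol in the median, a difference by 0.4 kcal/mol (sizes only); eight in ten differences change by 0.9 kcal/mol at most; for the 69 pairs that can be ranked at B3LYP-D3(BJ)/def2-SVP, the ranking at B3LYP-D3(BJ)/def2-TZVP is the same in 65, reversed in none and too close to call in 4; this pair is part of that count. Given a further pair from this class, the difference at B3LYP-D3(BJ)/def2-SVP serves as the estimate at B3LYP-D3(BJ)/def2-TZVP, to within 0.9 kcal/mol eight times out of ten; the lower member stays the lower in 65 of 69 pairs that can be ranked; single reaction energies are shifted no more than differences in this class: 0.3 kcal/mol against 0.4 kcal/mol in the median; agreement between the two settings is counted; the accuracy of either level is a separate matter. In this pair the difference changes by 0.5 kcal/mol, within the rule's 0.9 kcal/mol; the ranking is the same both times: the ethyl member lies lower at B3LYP-D3(BJ)/def2-SVP and at B3LYP-D3(BJ)/def2-TZVP.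

How often such an estimate holds was counted on some computed cases of the class; for further cases it may hold less often.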